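`CC(C)(C)/[CH:9]=[CH:5]\[CH2:8][N:1]=[N+:6]=[N-:2]>>CC(C)(C)[C@H:9]([CH:5]=[CH2:8])[N:2]=[N+:6]=[N-:1]`

`C1COC(/[CH:9]=[CH:5]\[CH2:8][N:1]=[N+:6]=[N-:2])O1>>C1COC([C@@H:9]([N:2]=[N+:6]=[N-:1])[CH:5]=[CH2:8])O1`

As drawn, from left to right, either reaction is a [3,3]-sigmatropic shift of an allylic azide (Winstein rearrangement).

The single change between the two structures is the group on C9: a tert-butyl group in the tert-butyl member, a 1,3-dioxolan-2-yl group in the 1,3-dioxolan-2-yl member. The tert-butyl group is a quaternary carbon bearing three methyl groups. The 1,3-dioxolan-2-yl group is a five-membered ring of two oxygen atoms and three carbon atoms, attached through the ring carbon that stands between the two oxygens. The rest of each reactant is the same: a three-carbon chain C9, C5, C8 with a double bond C5-C9, and on the methylene carbon C8 an azide group attached through N1, with N6 in its middle and N2 at its end. In both reactions N2-C9 forms and N1-C8 breaks. C5-C9 drops to a single bond and C8-C5 rises to a double bond. The varied group therefore sits directly on an atom that gains a bond. Each product is again an allylic azide, now attached through N2 and ending in N1. Its C9 is a stereocentre carrying the varied group, a hydrogen, N2 and a vinyl group made of C5 and the terminal methylene C8.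

The barriers are told in electronic energy, in the gas phase; the energies at both levels rest on the geometries optimised at B3LYP-D3(BJ)/def2-SVP; gaps of 1.0 kcal/mol or less are left uncalled; both members' barriers are counted from the reactant at its lowest located minimum.

The tert-butyl member comes to a barrier of 24.3 kcal/mol at B3LYP-D3(BJ)/def2-SVP, the 1,3-dioxolan-2-yl member to one of 25.5 kcal/mol; between the two lies a gap of 1.2 kcal/mol, the tert-butyl member being the lower.

For the tert-butyl member the barrier at B3LYP-D3(BJ)/def2-TZVP is 22.3 kcal/mol, for the 1,3-dioxolan-2-yl member it is 23.8 kcal/mol; between the two lies a gap of 1.5 kcal/mol, the tert-butyl member being the lower.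

The barriers move by -2.0 kcal/mol for the tert-butyl member and by -1.7 kcal/mol for the 1,3-dioxolan-2-yl member between B3LYP-D3(BJ)/def2-SVP and B3LYP-D3(BJ)/def2-TZVP; the gap, the 1,3-dioxolan-2-yl member's barrier less the tert-butyl member's, goes from +1.2 kcal/mol to +1.5 kcal/mol: a move of 0.3 kcal/mol.

With 106 pairs of 82 reactions of this class counted, the sizes of the moves have these medians: 2.3 kcal/mol for a barrier, 0.4 kcal/mol for a gap; for eight of ten gaps the move is 0.9 kcal/mol or less; of the 92 pairs whose gap is called at B3LYP-D3(BJ)/def2-SVP, the order is kept at B3LYP-D3(BJ)/def2-TZVP by 86, turned round by none and too close to call for 6; this pair is one of those counted.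

For a further pair of this class, the gap at B3LYP-D3(BJ)/def2-SVP carries over to B3LYP-D3(BJ)/def2-TZVP as it is, within 0.9 kcal/mol in eight cases of ten; the barriers themselves move at least twice as far: 2.3 kcal/mol in the median against 0.4 kcal/mol; how true either level is lies outside these numbers.

Worked on this pair: a move of 0.3 kcal/mol, within the 0.9 kcal/mol that eight of ten keep; the pair's order holds: the tert-butyl member has the lower barrier at B3LYP-D3(BJ)/def2-SVP and at B3LYP-D3(BJ)/def2-TZVP.

How often such an estimate holds was counted on some computed cases of the class; for further cases it may hold less often.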